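In `CO[C:8]1=[CH:5][C:7](=O)[C@@H:1]1C(C)C>>CO/[C:8]([CH:5]=[C:7]=O)=[CH:1]/C(C)C`, a methoxy group sits on C8, an isopropyl group on C1, and a carbonyl oxygen on C7, the ring carbon next to C1. As drawn, from left to right, this step is an electrocyclic ring opening of a cyclobutenone to a vinylketene. The reactant's ring holds four carbons, running C8, C5, C7, C1 and back to C8. C8 is bonded to the methoxy oxygen and, by the ring's one carbon-carbon double bond, to C5, which bears a single hydrogen. C7 bears its oxygen outside the ring through a double bond and stands between C5 and C1. C1 is the one saturated carbon of the ring: beside its two ring bonds it carries a hydrogen and the isopropyl group, and it is drawn as a stereocentre. The isopropyl group is thus attached at the carbon flanked by the carbonyl carbon and the methoxy-bearing carbon. Four bonds change, all between ring atoms. C7-C1 breaks, and the ring opens there. C7-C5 rises to a double bond, C5-C8 drops to a single bond, and C8-C1 rises to a double bond. No pair of atoms becomes bonded that was unbonded in the reactant. The product is an open chain with two new features. One is the ketene unit, in which C7 is doubly bonded to both C5 and its oxygen. The other is the double bond C8-C1: C1, a stereocentre in the reactant, now bears a hydrogen and the isopropyl group at the end of this bond, and the drawn structure places the methoxy group on C8 and the isopropyl group trans across it. Barriers from the reactant at its lowest located minimum, in electronic energy, in the gas phase, on geometries optimised at B3LYP-D3(BJ)/def2-SVP. This step's barrier is 28.1 kcal/mol at B3LYP-D3(BJ)/def2-SVP and 26.0 kcal/mol at B3LYP-D3(BJ)/def2-TZVP: it moves by -2.1 kcal/mol. The 578 steps of its class computed alike show -1.3 kcal/mol in the median for that change, eight of ten between -2.1 kcal/mol and -0.7 kcal/mol: this step lies at the lower edge of that span. The barrier at B3LYP-D3(BJ)/def2-SVP with the class's median added came within 0.8 kcal/mol of the barrier at B3LYP-D3(BJ)/def2-TZVP in eight of ten or more of these steps: allow for as much on a next step of the class. Held against this step: the sum, 26.8 kcal/mol, lies 0.8 kcal/mol from the barrier at B3LYP-D3(BJ)/def2-TZVP, 26.0 kcal/mol: inside the allowance.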